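In `C[CH:8]=[N+:3]=[N-:2].COC[CH:1]=[CH2:5]>>COC[C@H:1]1[N:2]=[N:3][C@H:8](C)[CH2:5]1`, a methyl group sits on C8 and a methoxymethyl group sits on C1. As drawn, from left to right, this step is a 1,3-dipolar cycloaddition of a diazo compound to an alkene. The diazo compound, `C[CH:8]=[N+:3]=[N-:2]`, is diazoethane. Its C8 bears the methyl group and one hydrogen and is doubly bonded to N3, which carries the formal positive charge; N3 is doubly bonded in turn to the terminal N2, which carries the formal negative charge. The alkene, `COC[CH:1]=[CH2:5]`, is allyl methyl ether, with its double bond between C1 and C5. C1 bears one hydrogen and the methoxymethyl group, whose methylene carbon joins C1 to the ether oxygen; that oxygen lies outside the bonds that change. C5 is a methylene end with two hydrogens and no substituent. As drawn, the substituted diazo carbon pairs with the methylene end of the alkene, and the terminal nitrogen pairs with the substituted alkene carbon. C8-C5 forms and N2-C1 forms in the same step, while C8-N3 drops to a single bond and C5-C1 drops to a single bond. N3-N2 is drawn as a double bond on both sides of the arrow. At the saddle point, the reacting atoms form a ring of five atoms. The product, `COC[C@@H:1]1[CH2:5][C@@H:8](C)[N:3]=[N:2]1`, is a five-membered ring with no formal charges, in which C1 now bears N2, and C8 now bears C5. C1 and C8 are both stereocentres, each drawn with a defined configuration. The geometries come from B3LYP-D3(BJ)/def2-SVP; the barriers, electronic energies in the gas phase, count from the separated molecules. Between M06-2X/def2-TZVP and ωB97M-V/def2-TZVP this step's barrier moves by -1.2 kcal/mol: from 14.4 kcal/mol to 13.2 kcal/mol. Over 633 steps of the class, computed alike, that change has a median of -1.5 kcal/mol; its middle eight tenths run from -2.0 kcal/mol to -0.9 kcal/mol: this step lies inside that span. A next step of this class computed alike: its barrier at M06-2X/def2-TZVP plus the class's median, give or take 0.6 kcal/mol, is what to expect at ωB97M-V/def2-TZVP: it held in eight of ten or more of these steps. Held against this step: the sum, 12.9 kcal/mol, lies 0.3 kcal/mol from the barrier at ωB97M-V/def2-TZVP, 13.2 kcal/mol: inside the allowance.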